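Let us start with what we can read off the board. We draw the dimethylcarbamoyl member as `CN(C)C(=O)[CH:4]=[N+:2]=[N-:5].CO[C:6]#[CH:8]>>CO[C:6]1=[CH:8][N:5]=[N:2][C@@H:4]1C(=O)N(C)C` and the methyl member as `C[CH:4]=[N+:2]=[N-:5].CO[C:6]#[CH:8]>>CO[C:6]1=[CH:8][N:5]=[N:2][C@@H:4]1C`. In both, C6 of the alkyne carries the methoxy group and C8 carries a hydrogen. C4 is the diazo carbon, and the group we vary sits directly on it: a dimethylcarbamoyl group in one member, a methyl group in the other. Two bonds form, C4-C6 and N5-C8, and the product has a ring of five atoms. The change sits on an atom of the new bond C4-C6.

Before any energy, we can follow how a forecaster reasoned from these drawings alone. The forecaster reasoned that the methoxy group would push electrons into the alkyne and leave C6 as its electrophilic end. It reasoned that the methyl group would make C4 a better nucleophile. The forecaster argued that the dimethylcarbamoyl group would draw the lone-pair character of C4 into the amide. It thought this would stabilize the diazo compound and make C4 a poorer nucleophile toward C6. The forecaster judged that pairing to be a mismatch for the electron flow. The forecaster expected the methyl member to have the lower barrier, and it guessed a figure for the gap.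

We turn to the calculation now: unless something else is named, barriers are counted from the separated molecules and given in electronic energy, in the gas phase, at ωB97M-V/def2-TZVP//B3LYP-D3(BJ)/def2-SVP. The blind forecast that the methyl member would have the lower barrier holds: the barrier in electronic energy above the separated molecules at ωB97M-V/def2-TZVP//B3LYP-D3(BJ)/def2-SVP in the gas phase for the methyl member, 12.1 kcal/mol, is lower than that for the dimethylcarbamoyl member, 17.4 kcal/mol. On the gap itself, the blind forecast of 4.5 kcal/mol for the gap by which the methyl member would lie below the other, both barriers taken in electronic energy above the separated molecules at ωB97M-V/def2-TZVP//B3LYP-D3(BJ)/def2-SVP in the gas phase, came out 0.8 kcal/mol too small, which counts as a hit. In the calculation, the barrier in electronic energy above the separated molecules at ωB97M-V/def2-TZVP//B3LYP-D3(BJ)/def2-SVP in the gas phase of the dimethylcarbamoyl member lies 5.3 kcal/mol above that of the methyl member. Beside that pair stands a second one: the barrier in electronic energy above the separated molecules at B3LYP-D3(BJ)/def2-SVP in the gas phase for the methyl member, 9.3 kcal/mol, is lower than that for the dimethylcarbamoyl member, 13.2 kcal/mol.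

Now we look at the two saddle points, and we fix our terms for them: bond orders are Wiberg bond orders in the IAO basis and charges are IAO charges, at B3LYP-D3(BJ)/def2-SVP. In each member the reacting atoms form a ring of five atoms, and in the dimethylcarbamoyl member the amide carbonyl group is s-cis to the reacting C4-N2 double bond. The transition state is early in both members. We ask about C4-C6, the bond on the atom we changed, and about the alkyne carbons with it. The two members are about the same in the C4-C6 distance, the charge on C6 and the charge on C8, all at the transition state. Then we go to the other new bond, N5-C8. N5-C8 at the transition state of the methyl member, 2.48 Å, is longer than that bond at the transition state of the dimethylcarbamoyl member, 2.33 Å.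

Where does each step end? The reaction energy in electronic energy between the separate, relaxed molecules of the two sides at ωB97M-V/def2-TZVP//B3LYP-D3(BJ)/def2-SVP in the gas phase for the methyl member, -68.5 kcal/mol, is lower than that for the dimethylcarbamoyl member, -59.6 kcal/mol.

Now we come back to the diazo end of each saddle point and write up its charges. On C4, the atom that carries the change, the charge on C4 at the transition state of the methyl member, -0.13 e, is more positive than that at the transition state of the dimethylcarbamoyl member, -0.19 e. On the terminal nitrogen, the charge on N5 at the transition state of the methyl member, -0.09 e, is more negative than that at the transition state of the dimethylcarbamoyl member, -0.04 e.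

How does the charge on N5 go with the barrier in this pair?

In this pair the lower barrier in electronic energy above the separated molecules at ωB97M-V/def2-TZVP//B3LYP-D3(BJ)/def2-SVP in the gas phase goes with the more negative charge on N5 at the transition state.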